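Read the groups off the drawing with me: `C[C:8](=[O:3])[CH:7]=[C:9]=[O:2].C[C:1](c1c(F)c(F)c(F)c(F)c1F)=[O:10]>>C[C:8]1=[CH:7][C:9](=[O:2])[O:10][C@@:1](C)(c2c(F)c(F)c(F)c(F)c2F)[O:3]1`. What sits on the left? Two molecules. In the ketene, C9 is the central carbon, double-bonded to C7 on one side and to O2 on the other. C7 bears one hydrogen and links C9 to C8, and C8 is a ketone carbon with a methyl group and the carbonyl oxygen O3. The partner is a ketone too: C1 carries a methyl group, a pentafluorophenyl ring and the carbonyl oxygen O10.

How many reacting ends do you count? Four: O3 and C9 on the ketene, C1 and O10 on the ketone. Now look at the right side. Which atoms have been joined? O3 is bonded to C1, and O10 is bonded to C9. Two bonds form, then, O3-C1 and C9-O10, and both belong to this one step. Follow the chain from C8 and you pass C7, C9, O10, C1 and O3 and arrive back at C8, so the product is a six-membered ring with two oxygens in it.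

What has become of C1? Its carbonyl is gone, and it now holds O3, O10, the methyl group and the pentafluorophenyl ring, four different groups on one carbon. C1 is a stereocentre in the product. What of C9? It keeps O2 as a carbonyl oxygen and takes on O10, and that gives an ester group in the ring. And C8? It keeps its methyl group, its double bond now runs to C7, and O3 is held by a single bond. How high is the pass between the two sides?

Each number in a solvent rests on single points at the gas-phase geometries, in electronic energy at B3LYP-D3(BJ)/def2-SVP, and is set against the gas phase; the barrier is counted from the complex of the two partners; up to 0.5 kcal/mol counts as about the same. For this step, the calculation arrives at a barrier of 8.8 kcal/mol in the gas phase. For acetonitrile, the conductor-like model raises the barrier by 1.1 kcal/mol; SMD raises it by 0.4 kcal/mol: the second counts as about the same as in the gas phase. For toluene, the conductor-like model raises the barrier by 0.6 kcal/mol; SMD leaves it unchanged to the tenth of a kcal/mol: the second counts as about the same as in the gas phase. Acetonitrile and toluene leave the barrier about where the other does, 0.5 kcal/mol apart, both in the conductor-like model. Charges are IAO charges. The labelled atoms are C1 and O10 of the ketone's carbonyl group and C7, C8, C9, O2 and O3 of the ketene partner: O3-C1 and C9-O10 form, C8-C7 rises to a double bond, and O3-C8, C7-C9 and C1-O10 each drop to a single bond. The labelled atoms bear about as much charge, whatever its sign, at the transition state as at the reactant end of the path. Take 100 steps computed alike whose labelled atoms bear about as much charge, signs aside, at the transition state: acetonitrile in the conductor-like model lowers the barrier in 47 of them, leaves it about the same in 35 and raises it in 18; this step is among the 18 with the higher barrier; in SMD acetonitrile leaves this step's barrier about the same.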